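`[CH2:9]=[N+:2]=[N-:6].CN(C)[C:3]#[C:7]C`

Start with what sits on the alkyne. C3 carries the dimethylamino group and C7 carries a methyl group. The other partner is the plain diazo compound, with its methylene end at C9, the central nitrogen N2 and the terminal nitrogen N6. The step as drawn is `[CH2:9]=[N+:2]=[N-:6].CN(C)[C:3]#[C:7]C>>CN(C)[C:3]1=[C:7](C)[N:6]=[N:2][CH2:9]1`. Two bonds form, C9-C3 and N6-C7. The product ring holds five atoms, with one carbon-carbon double bond and one nitrogen-nitrogen double bond.

The step drawn here, read from left to right, is a 1,3-dipolar cycloaddition of a diazo compound to an alkyne.

From the structures one would expect the dimethylamino lone pair to push electron density onto C7 and leave C3 as the electrophilic end of the alkyne. The forecaster reasoned that C9 would be the nucleophilic end of the dipole and N6 the electrophilic end, so that each new bond would pair a donor with an acceptor. The donor group should bring the barrier below that of an unactivated alkyne, while the methyl on C7 and the bending of both partners should add some cost back. On the energy of the whole step, the forecaster expected pi bonds of both partners to be traded for two new sigma bonds. It reasoned that the product should also gain from its two conjugated double bonds and the amino group on C3.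

Now for figures, and unless something else is named, barriers are counted from the complex of the two partners and given in electronic energy, in the gas phase, at ωB97M-V/def2-TZVP//B3LYP-D3(BJ)/def2-SVP. The blind forecast of 14.0 kcal/mol for the barrier in electronic energy above the complex of the two partners at ωB97M-V/def2-TZVP//B3LYP-D3(BJ)/def2-SVP in the gas phase turned out 10.5 kcal/mol too low. The climb to the saddle point comes out as a 24.5 kcal/mol barrier in electronic energy above the complex of the two partners at ωB97M-V/def2-TZVP//B3LYP-D3(BJ)/def2-SVP in the gas phase.

A synthetic chemist will want to see how much that figure depends on the method. Level after level on the same structures (the saddle point and the minima on both sides, from B3LYP-D3(BJ)/def2-SVP), the barrier in electronic energy above the complex of the two partners in the gas phase reads 23.4 kcal/mol at B3LYP-D3(BJ)/def2-SVP, 23.9 kcal/mol at B3LYP-D3(BJ)/def2-TZVP, 25.9 kcal/mol at M06-2X/def2-TZVP, 22.8 kcal/mol at PBE0-D3(BJ)/def2-TZVP and 24.5 kcal/mol at ωB97M-V/def2-TZVP. Taking the shifts in turn, in electronic energy in the gas phase, the change from B3LYP-D3(BJ)/def2-SVP to B3LYP-D3(BJ)/def2-TZVP//B3LYP-D3(BJ)/def2-SVP moves the barrier, counted from the complex of the two partners, by 0.5 kcal/mol: the two values count as about the same. Next, in electronic energy in the gas phase, the change from B3LYP-D3(BJ)/def2-SVP to M06-2X/def2-TZVP//B3LYP-D3(BJ)/def2-SVP raises the barrier, counted from the complex of the two partners, by 2.5 kcal/mol. For the remaining comparison, in electronic energy in the gas phase, the change from B3LYP-D3(BJ)/def2-SVP to PBE0-D3(BJ)/def2-TZVP//B3LYP-D3(BJ)/def2-SVP moves the barrier, counted from the complex of the two partners, by 0.6 kcal/mol: the two values count as about the same.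

That leaves the closed ring at the end of the path. The blind forecast of -52.0 kcal/mol for the reaction energy in electronic energy between the minima at the two ends of the path at ωB97M-V/def2-TZVP//B3LYP-D3(BJ)/def2-SVP in the gas phase turned out 3.8 kcal/mol too high. The calculation gives a -52.4 kcal/mol reaction energy in electronic energy between the minima at the two ends of the path at B3LYP-D3(BJ)/def2-SVP in the gas phase. The same step shows a -55.8 kcal/mol reaction energy in electronic energy between the minima at the two ends of the path at ωB97M-V/def2-TZVP//B3LYP-D3(BJ)/def2-SVP in the gas phase.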